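`[C-:8]#[O+:2].CC(C)=[C:9](N)[NH:5]O`

We start with the groups that sit on the reacting atoms. C9 carries an amino group and a double bond to a carbon with two methyl groups, and it is joined to N5. N5 carries one hydrogen and a hydroxy group. C8 is the carbon of carbon monoxide, bound to O2 alone. Partner A is `[C-:8]#[O+:2]`, which bears O2 and C8, and partner B is `CC(C)=[C:9](N)[NH:5]O`, which bears N5 and C9. Reading across the arrow, C8-C9 forms, N5-C8 forms and N5-C9 breaks. In the product C8 stands between C9 and N5 and still bears O2.

What should we make of these groups? The forecaster reasoned that the lone pair on N5 would make it a good nucleophile toward C8. It reasoned that C9 would be a poor electrophile with its two nitrogen neighbours, and that C8 would be only weakly nucleophilic. The forecaster expected N5-C8 to be roughly a stretched single bond at the transition state, and it expected C8-C9 to be still long and only partly formed. The forecaster concluded that N5-C8 would be clearly ahead of C8-C9 in its progress. It also reasoned that this step would have no low-energy pathway, and it expected the disrupted conjugation at C9 to add to the cost.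

Now we go to the saddle point. C8, C9 and N5 form a three-membered ring there, and C8-O2 lies outside it. The optimised structure has C8-C9 at 1.76 Å and N5-C8 at 1.52 Å and N5-C9 at 1.72 Å at the transition state. For scale we set beside them an N5-C9 distance of 1.42 Å at the reactant end of the path. We also mark a C8-C9 distance of 1.49 Å at the product end of the path and an N5-C8 distance of 1.37 Å. The blind forecast of 2.05 Å for C8-C9 at the transition state came out 0.29 Å too long. On the new bond to nitrogen, the forecast of 1.62 Å for N5-C8 came out 0.10 Å too long, which counts as a hit.

Distances alone give us no common scale, so we turn to bond orders: by bond order is meant the Wiberg bond order in the IAO basis, by charge the IAO charge, at B3LYP-D3(BJ)/def2-SVP. The calculation finds C8-C9 with a bond order of 0.54 at the transition state, N5-C8 with a bond order of 0.88 and N5-C9 with a bond order of 0.57. Outside the ring we find C8-O2 with a bond order of 1.69. Counted against each bond's own change, C8-C9 stands at 53% of its change in bond order, and N5-C8 stands at 72% of its change in bond order. N5-C9 stands at 46% of its change in bond order. Over the whole set, the three forming and breaking bonds have made 57% of their change in bond order on average, and this is a central transition state. The blind forecast that N5-C8 would be further along than C8-C9 at the transition state has the numbers leaning in its favour: they put N5-C8 ahead, though not by enough on every measure for a firm call.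

Which partner gives electrons on the way there? Partner B has given up 0.36 e of charge at the transition state. On the orbital side, the gap from the HOMO of partner A to the LUMO of partner B at B3LYP-D3(BJ)/def2-SVP, 11.6 eV, is larger than the gap from the HOMO of partner B to the LUMO of partner A at B3LYP-D3(BJ)/def2-SVP, 4.2 eV.

How high is the climb? Energies are given in electronic energy at ωB97M-V/def2-TZVP//B3LYP-D3(BJ)/def2-SVP in the gas phase, unless something else is named, and a barrier is counted from the separated molecules. The path has a single stage, and the calculation assigns it a barrier in electronic energy above the separated molecules at ωB97M-V/def2-TZVP//B3LYP-D3(BJ)/def2-SVP in the gas phase that comes to 65.9 kcal/mol. The blind forecast of 48.0 kcal/mol for the barrier in electronic energy above the separated molecules at ωB97M-V/def2-TZVP//B3LYP-D3(BJ)/def2-SVP in the gas phase came out 17.9 kcal/mol too low.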